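In `CC(C)[C:1]([CH2:2][O:4][CH:9]=[CH2:3])=[CH2:5]>>CC(C)[C:1](=[CH2:2])[CH2:5][CH2:3][CH:9]=[O:4]` one bond has to be made, C3-C5, and one has to be broken, O4-C2. The step drawn here, read from left to right, is a Claisen-type [3,3]-sigmatropic rearrangement of an allyl vinyl or allyl aryl ether, sulfide or amine.

What is the reactant? The open-chain ether `[CH2:3]=[CH:9][O:4][CH2:2][C:1](=[CH2:5])C(C)C` has O4 joined to two carbons. On one side stands C9, which carries one hydrogen and is doubly bonded to the methylene end C3. On the other side stands C2, a methylene carbon joined to C1, and C1 is doubly bonded to a second methylene end, C5.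

What sits at the reacting atoms? The one substituent is an isopropyl group, and it stands on C1, the middle carbon of the allyl part. C2, C3 and C5 bear two hydrogens each, C9 bears one, and O4 bears nothing beyond its two carbons.

Which atoms take part? Six of them do, in the chain C5, C1, C2, O4, C9, C3, whose two ends are the atoms of the new bond. At the saddle point these reacting atoms form a ring of six atoms, a boat.

What becomes of the remaining bonds of that chain? C9-O4 rises to a double bond. C2-C1 rises to a double bond. C3-C9 drops to a single bond. C1-C5 drops to a single bond.

What is new in the product `[CH2:2]=[C:1]([CH2:5][CH2:3][CH:9]=[O:4])C(C)C`? It is an open-chain aldehyde: C9 is now the aldehyde carbon with O4 as its carbonyl oxygen, C3 and C5 form a two-carbon link through the new bond, and C2 is a methylene end on C1, which keeps its isopropyl group.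

On geometries from B3LYP-D3(BJ)/def2-SVP throughout: electronic energies in the gas phase, with barriers from the reactant at its lowest located minimum. This step's barrier reads 34.0 kcal/mol at B3LYP/def2-SVP and 32.1 kcal/mol at B3LYP-D3(BJ)/def2-SVP, a move by -1.9 kcal/mol. The 2,091 steps of its class computed alike show -3.3 kcal/mol in the median for that change, eight of ten between -5.2 kcal/mol and -1.6 kcal/mol: this step lies inside that span. The barrier at B3LYP/def2-SVP with the class's median added came within 1.9 kcal/mol of the barrier at B3LYP-D3(BJ)/def2-SVP in eight of ten or more of these steps: allow for as much on a next step of the class. Tried on this step: 30.7 kcal/mol expected, 32.1 kcal/mol found at B3LYP-D3(BJ)/def2-SVP: off by 1.4 kcal/mol, inside the allowance.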